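A: Start at the reactant end of the path, with `[CH:9]1=[N:6][C@H:3](Oc2ccccc2)[CH2:2]1`. It holds a four-membered ring, and a phenyl ring is attached to it through an oxygen.

B: Which atoms make up the small ring?

A: C3, N6, C9 and C2, in that order around the ring. C3 carries the oxygen and one hydrogen, C2 is a methylene, and N6 and C9 share the double bond as drawn.

B: And the step as a whole?

A: Drawn in full, the step is `c1ccc(O[C@H:3]2[N:6]=[CH:9][CH2:2]2)cc1>>c1ccc(O/[CH:3]=[N:6]\[CH:9]=[CH2:2])cc1`.

B: What does the right-hand side hold?

A: In `[CH2:2]=[CH:9]/[N:6]=[CH:3]\Oc1ccccc1` the atoms C2, C9, N6 and C3 form an open chain, with the oxygen still on C3 and the phenyl ring whole.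

B: What must change to get from one side to the other?

A: C2-C3 breaks. C2-C9 rises to a double bond. N6-C3 rises to a double bond. C9-N6 drops to a single bond.

B: Name the step.

A: The step drawn here, read from left to right, is a four-electron ring opening of a 1-azetine.

B: Then which bond do we follow along the path?

A: C2-C3, the only one of the four that breaks. Its two carbons are the atoms to watch. The terms come in here. The level is B3LYP-D3(BJ)/def2-SVP in the gas phase and the energies are given in electronic energy, unless something else is named; a barrier is counted from the minimum at the reactant end of the path. The bond orders are of Wiberg's kind, in the IAO basis.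

B: Where do C2 and C3 stand on the way up?

A: At 24% of the stretch of the path in which the bonds change the electronic energy at B3LYP-D3(BJ)/def2-SVP in the gas phase is 28.2 kcal/mol above the minimum at the reactant end of the path, with C2-C3 at 1.96 Å (bond order 0.79).

B: Where does the transition state lie?

A: The transition state lies at 48% of the stretch of the path in which the bonds change.

B: What kind of transition state is that, then?

A: Judged by how far the bond changes have come, the transition state is central.

B: How high is it?

A: The climb from `C1=N[C@H](Oc2ccccc2)C1` comes out as a 37.3 kcal/mol barrier in electronic energy above the minimum at the reactant end of the path at B3LYP-D3(BJ)/def2-SVP in the gas phase. Beside it stands a 40.8 kcal/mol barrier in electronic energy above the minimum at the reactant end of the path at ωB97M-V/def2-TZVP//B3LYP-D3(BJ)/def2-SVP in the gas phase.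

B: Where on the stretch does C2-C3 reach the midpoint of its change?

A: C2-C3 reaches half of its change at 50% of the stretch of the path in which the bonds change.

B: And C2 and C3 on the far side of the transition state?

A: At 96% of the stretch of the path in which the bonds change the electronic energy at B3LYP-D3(BJ)/def2-SVP in the gas phase is 13.4 kcal/mol above the minimum at the reactant end of the path, with C2-C3 at 2.51 Å (bond order 0.09). The point at 96% of that stretch is not the path's end: its energy stands 24.9 kcal/mol above the minimum at the product end of the path. The whole step comes to a -11.5 kcal/mol reaction energy in electronic energy between the minima at the two ends of the path at B3LYP-D3(BJ)/def2-SVP in the gas phase.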